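Question: for the addition of `[H][H]` to `C/C=C\[C-]=[NH2+]`, describe how the changing bonds develop along the reaction path, locate the transition state and give the barrier.

Answer. The labelled reaction is `C/[CH:2]=[CH:9]\[C-:7]=[NH2+:3].[H][H]>>C[CH2:2]/[CH:9]=[CH:7]/[NH2:3]`. In `C/[CH:2]=[CH:9]\[C-:7]=[NH2+:3]` the carbon C7 carries a formal negative charge and is drawn with a double bond to N3, a nitrogen that bears two hydrogens and a formal positive charge. C7 is joined by a single bond to C9, and C9 is drawn with a double bond to C2, which carries one hydrogen and a methyl group. The second reactant consists of Ha and Hb alone. In the product `C[CH2:2]/[CH:9]=[CH:7]/[NH2:3]` C7 has taken up Hb and C2 has taken up Ha. Two bonds form, C7-Hb and C2-Ha, and one bond breaks, Ha-Hb. Within the carbon and nitrogen chain, N3-C7 drops to a single bond, C7-C9 rises to a double bond, and C2-C9 drops to a single bond. The formal charges are gone in the product. The reacting atoms C7, C9, C2, Ha and Hb form a ring of five atoms at the transition state.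

Three things are open. How many stages does the path have? Where on it does the transition state lie? How far have the three bonds to hydrogen come at that point?

Two conventions come next. For everything on bond orders, the bond orders are of Wiberg's kind, in the IAO basis. For the energies, the level is B3LYP-D3(BJ)/def2-SVP in the gas phase and the energies are given in electronic energy, unless something else is named; a barrier is counted from the complex of the two partners.

On the number of stages, the path runs in one stage. The place to look at now is the region near the top of the profile, with attention to the distance between Ha and Hb and to the distances of these two atoms from their carbons: at 51% of the stretch of the path in which the bonds change the electronic energy at B3LYP-D3(BJ)/def2-SVP in the gas phase is 28.7 kcal/mol above the complex of the two partners, with C7-Hb at 1.63 Å (bond order 0.30), C2-Ha at 1.88 Å (0.22), Ha-Hb at 0.89 Å (0.64). As for the saddle point itself, the transition state lies at 54% of the stretch of the path in which the bonds change. Measured on the bonds, judged by how far the bond changes have come, the transition state is early. On the breaking bond and the bond to C7, at the transition state, Ha-Hb and C7-Hb are about equally far along.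

The height of the saddle point is a barrier in electronic energy above the complex of the two partners at B3LYP-D3(BJ)/def2-SVP in the gas phase that comes to 28.8 kcal/mol. A second treatment on the same geometry yields a barrier in electronic energy above the complex of the two partners at ωB97M-V/def2-TZVP//B3LYP-D3(BJ)/def2-SVP in the gas phase that comes to 34.7 kcal/mol.

What remains is the product end of the path, where the same three distances and their bond orders are to be inspected again: at 97% of the stretch of the path in which the bonds change the electronic energy at B3LYP-D3(BJ)/def2-SVP in the gas phase is 20.0 kcal/mol below the complex of the two partners, with C7-Hb at 1.15 Å (bond order 0.88), C2-Ha at 1.28 Å (0.87), Ha-Hb at 1.58 Å (0.03).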